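`N#C[C:2]1=[CH:9]CC[CH:8]=[CH:6]1.CN(C)C(=O)[C:7]#[CH:3]`

Look at the ring of six reacting atoms at the saddle point, C9, C2, C6, C8, C7 and C3, and find each of them in the reaction: `N#C[C:2]1=[CH:9]CC[CH:8]=[CH:6]1.CN(C)C(=O)[C:7]#[CH:3]>>CN(C)C(=O)[C:7]1=[CH:3][C@H:9]2CC[C@@H:8]1[CH:6]=[C:2]2C#N`. What can you read off the drawing? In the six-membered ring of `N#C[C:2]1=[CH:9]CC[CH:8]=[CH:6]1`, C2 carries the cyano group, and double bonds join C2 to C9 and C6 to C8. In `[CH:3]#[C:7]C(=O)N(C)C`, C3 and C7 are the alkyne carbons, and C7 carries the dimethylamide group. Now compare the product. Two bonds form, C9-C3 and C8-C7. C2-C6 rises to a double bond, while C9-C2 and C6-C8 drop to single bonds. C3-C7, a triple bond in the alkyne, is a double bond in the product.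

As drawn, from left to right, this step is a Diels-Alder reaction with an alkyne as the dienophile. Turning an acyl group about its bond to the alkyne carbon can give more than one saddle point, and this record holds one, so its barrier is not shown to be the lowest; a check of eight reactions of amide, aldehyde, trifluoromethyl ketone and diester alkynes (b3lyp-d3bj with def2-svp, up to five starts each) found two to four, the two lowest about the same in height on six, close on two.

The saddle point and the minima on both sides were optimised at B3LYP-D3(BJ)/def2-SVP, and every other level here is a single point on those structures. Before any energy, you need the convention: the level is B3LYP-D3(BJ)/def2-SVP in the gas phase, the energies are given in electronic energy and a barrier is counted from the separated molecules, unless something else is named. So how high is this barrier, how large is the reaction energy, and how far do the numbers differ from level to level?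

Begin with the level of the geometries, where you find a barrier that comes to 9.3 kcal/mol above the separated molecules, in electronic energy at B3LYP-D3(BJ)/def2-SVP in the gas phase. Beside it stands a -56.2 kcal/mol reaction energy between the separate, relaxed molecules of the two sides, in electronic energy at B3LYP-D3(BJ)/def2-SVP in the gas phase.

Now remove the dispersion term and keep the basis set, and you read a barrier that comes to 20.1 kcal/mol above the separated molecules, in electronic energy at B3LYP/def2-SVP//B3LYP-D3(BJ)/def2-SVP in the gas phase. The two sides of the reaction show a -46.6 kcal/mol reaction energy between the separate, relaxed molecules of the two sides, in electronic energy at B3LYP/def2-SVP//B3LYP-D3(BJ)/def2-SVP in the gas phase. What is the dispersion term worth here? At B3LYP-D3(BJ)/def2-SVP, in electronic energy, the D3(BJ) dispersion term lowers the barrier, counted from the separated molecules, by 10.8 kcal/mol.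

Next, swap the basis set, and you meet a barrier that comes to 19.1 kcal/mol above the separated molecules, in electronic energy at B3LYP/6-31G(d)//B3LYP-D3(BJ)/def2-SVP in the gas phase. With it comes a -47.0 kcal/mol reaction energy between the separate, relaxed molecules of the two sides, in electronic energy at B3LYP/6-31G(d)//B3LYP-D3(BJ)/def2-SVP in the gas phase. How far is that from the level of the geometries? Going from B3LYP-D3(BJ)/def2-SVP to B3LYP/6-31G(d)//B3LYP-D3(BJ)/def2-SVP, in electronic energy in the gas phase, raises the barrier, counted from the separated molecules, by 9.8 kcal/mol.

What about M06-2X/6-31G(d)? You find a barrier that comes to 13.2 kcal/mol above the separated molecules, in electronic energy at M06-2X/6-31G(d)//B3LYP-D3(BJ)/def2-SVP in the gas phase. Beside it stands a -58.4 kcal/mol reaction energy between the separate, relaxed molecules of the two sides, in electronic energy at M06-2X/6-31G(d)//B3LYP-D3(BJ)/def2-SVP in the gas phase. And the shift? Going from B3LYP-D3(BJ)/def2-SVP to M06-2X/6-31G(d)//B3LYP-D3(BJ)/def2-SVP, in electronic energy in the gas phase, raises the barrier, counted from the separated molecules, by 3.9 kcal/mol.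

Keep that name and take the second basis set, M06-2X/6-311+G(d,p). Here you read a barrier that comes to 15.2 kcal/mol above the separated molecules, in electronic energy at M06-2X/6-311+G(d,p)//B3LYP-D3(BJ)/def2-SVP in the gas phase. With it comes a -53.5 kcal/mol reaction energy between the separate, relaxed molecules of the two sides, in electronic energy at M06-2X/6-311+G(d,p)//B3LYP-D3(BJ)/def2-SVP in the gas phase. The shift again? Going from B3LYP-D3(BJ)/def2-SVP to M06-2X/6-311+G(d,p)//B3LYP-D3(BJ)/def2-SVP, in electronic energy in the gas phase, raises the barrier, counted from the separated molecules, by 5.9 kcal/mol.

One level remains, ωB97X-D/def2-TZVP. There you find a barrier that comes to 18.0 kcal/mol above the separated molecules, in electronic energy at ωB97X-D/def2-TZVP//B3LYP-D3(BJ)/def2-SVP in the gas phase. The two sides of the reaction show a -53.9 kcal/mol reaction energy between the separate, relaxed molecules of the two sides, in electronic energy at ωB97X-D/def2-TZVP//B3LYP-D3(BJ)/def2-SVP in the gas phase. And its shift? Going from B3LYP-D3(BJ)/def2-SVP to ωB97X-D/def2-TZVP//B3LYP-D3(BJ)/def2-SVP, in electronic energy in the gas phase, raises the barrier, counted from the separated molecules, by 8.7 kcal/mol.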